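Which bonds have to be made and broken in `[CH:5]#[N+:4][CH2-:9].FC(F)C[C:2]#[CH:6]>>FC(F)C[C:2]1=[CH:6][CH2:9][N:4]=[CH:5]1`?

The step drawn here, read from left to right, is a 1,3-dipolar cycloaddition of a nitrile ylide to an alkyne.

The bonds to be made are C5-C2 and C9-C6, and no drawn link between two atoms is broken outright. The triple bond C2-C6 of the alkyne is a double bond in the product, and the carbon-nitrogen triple bond at C5 is a double bond to N4 there. Two molecules stand on the left side. The nitrile ylide `[CH:5]#[N+:4][CH2-:9]` carries a formal positive charge on N4 and a formal negative charge on C9, a methylene end, and C5 bears one hydrogen. The alkyne `[CH:6]#[C:2]CC(F)F` has one hydrogen on C6, while C2 bears a methylene group linked to a difluoromethyl group. One molecule stands on the right side: `FC(F)CC1=CCN=C1`, a neutral five-membered ring of four carbons and one nitrogen.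

Both levels are run on one set of geometries, from B3LYP-D3(BJ)/def2-SVP; a reaction energy is the difference between the separate, relaxed molecules of the two sides; the energies are electronic, in the gas phase. From M06-2X/def2-TZVP to ωB97M-V/def2-TZVP this step's reaction energy goes from -91.4 kcal/mol to -95.8 kcal/mol: the reaction energy shifts by -4.4 kcal/mol. Within the class, over 296 counted steps, the shift has a median of -4.8 kcal/mol, eight of ten from -5.7 kcal/mol to -4.2 kcal/mol; among those counted, this step lies inside that span. For a further step in this class, the estimate of the reaction energy at ωB97M-V/def2-TZVP is the value at M06-2X/def2-TZVP less 4.8 kcal/mol, usually to within 0.9 kcal/mol, as far as that span reaches from the median; that margin is on the change of level alone. This step by the rule: -91.4 kcal/mol less 4.8 kcal/mol comes to -96.2 kcal/mol; the calculation at ωB97M-V/def2-TZVP has -95.8 kcal/mol; the two values lie 0.4 kcal/mol apart, inside the margin.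

How often such an estimate holds was counted on some computed cases of the class; for further cases it may hold less often.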